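Let us start with what the drawing tells us. In `O=[C:3](O)[N+:1]([C:7](=[CH2:6])[CH2-:4])=[CH2:9]` the nitrogen N1 carries a formal positive charge and three carbon neighbours: the carboxyl carbon C3, the methylene C9 through a double bond, and C7. C7 in turn holds the double-bonded methylene C6 and the methylene C4, which is drawn with the negative charge. The carboxylic acid group thus sits on N1, and the carbanion end C4 sits two bonds from N1, with C7 in between.

In the product `O=[C:3](O)[CH2:4][C:7](=[CH2:6])[N:1]=[CH2:9]` the acid group has moved. C4-C3 forms and C3-N1 breaks, so the carboxyl carbon leaves nitrogen and arrives on the carbon that bore the charge. N1 ends neutral, still joined to C9 by a double bond and to C7 by a single one, and both formal charges are gone. All of this happens in the same step.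

The saddle point and the minima on both sides of it are optimised at B3LYP-D3(BJ)/def2-SVP, and the other levels are single points on those structures. What is open for us is this: how high is the barrier to this shift of the acid group, and how far does that number depend on the level we name with it?

Before any energy goes on the board, a word on convention: energies are given in electronic energy at B3LYP-D3(BJ)/def2-SVP in the gas phase, unless something else is named, and a barrier is counted from the minimum at the reactant end of the path.

For the shift of C3 from N1 to C4 the calculation finds a barrier of 12.3 kcal/mol in electronic energy above the minimum at the reactant end of the path at B3LYP-D3(BJ)/def2-SVP in the gas phase. With the dispersion term left out, we write down a barrier of 12.6 kcal/mol in electronic energy above the minimum at the reactant end of the path at B3LYP/def2-SVP//B3LYP-D3(BJ)/def2-SVP in the gas phase. The remaining level on our board yields a barrier of 8.8 kcal/mol in electronic energy above the minimum at the reactant end of the path at M06-2X/def2-TZVP//B3LYP-D3(BJ)/def2-SVP in the gas phase.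

Now the reaction energies, in the same order. The geometry's own level has a reaction energy in electronic energy between the minima at the two ends of the path at B3LYP-D3(BJ)/def2-SVP in the gas phase that comes to -52.4 kcal/mol. Next comes a reaction energy in electronic energy between the minima at the two ends of the path at B3LYP/def2-SVP//B3LYP-D3(BJ)/def2-SVP in the gas phase that comes to -53.4 kcal/mol. Beside it we put a reaction energy in electronic energy between the minima at the two ends of the path at M06-2X/def2-TZVP//B3LYP-D3(BJ)/def2-SVP in the gas phase that comes to -59.7 kcal/mol.

Last, the shifts against the geometry's own level. As for dispersion, at B3LYP-D3(BJ)/def2-SVP, in electronic energy, the D3(BJ) dispersion term moves the barrier, counted from the minimum at the reactant end of the path, by 0.2 kcal/mol, which counts as about the same. As for the other level, in electronic energy in the gas phase, the change from B3LYP-D3(BJ)/def2-SVP to M06-2X/def2-TZVP//B3LYP-D3(BJ)/def2-SVP lowers the barrier, counted from the minimum at the reactant end of the path, by 3.5 kcal/mol.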